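`[CH:8]#[N+:7][CH2-:9].C1C[CH:6]=[CH:2]O1`

Two bonds have to be made, C8-C6 and C9-C2, and none has to be broken: `[CH:8]#[N+:7][CH2-:9].C1C[CH:6]=[CH:2]O1>>C1C[C@@H:6]2[CH:8]=[N:7][CH2:9][C@@H:2]2O1`.

The step drawn here, read from left to right, is a 1,3-dipolar cycloaddition of a nitrile ylide to an alkene.

What are the two molecules? The nitrile ylide `[CH:8]#[N+:7][CH2-:9]` is a chain of three heavy atoms: C8, bearing one hydrogen, has a triple bond to N7, which holds the formal positive charge, and N7 has a single bond to the methylene carbon C9, which holds the formal negative charge. The alkene `[CH:6]1=[CH:2]OCC1` is a five-membered ring with one oxygen, and its double bond joins C6 and C2.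

What sits at the reacting alkene carbons? C2 bears the ring oxygen and one hydrogen; C6 bears a ring methylene and one hydrogen.

What is new in the product? C6-C2 drops to a single bond. A new five-membered ring of C8, N7, C9, C2 and C6 shares that bond with the oxygen ring, and C8 now has a double bond to N7.

Harmonic frequencies, geometries and energies all come from B3LYP-D3(BJ)/def2-SVP, gas phase; both barriers are heights above the separated molecules; throughout this class two molecules meet at the saddle point.

Vibrations keep half a quantum each even at absolute zero: the zero-point energy; its change on the way to the saddle point goes into the barrier.

+1.4 kcal/mol: that is the correction of this step, whose barrier is 7.5 kcal/mol in electronic energy and 8.9 kcal/mol with zero-point energy.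

250 steps counted for the class: a median correction of +1.2 kcal/mol, four in five between +0.9 kcal/mol and +1.6 kcal/mol; this step's correction lies inside that range.

Once 1.2 kcal/mol was added, the electronic barrier came within the margin, 0.4 kcal/mol, of the barrier with zero-point energy in at least four of five counted steps; estimate a further step likewise.

Checked on this step itself: 8.7 kcal/mol from the rule, 8.9 kcal/mol from the calculation, a distance of 0.2 kcal/mol, inside the margin.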